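Let us put the ring on the board: `C[C@:8]1(Oc2ccccc2)[CH2:4][O:2][C:7]1=O`. We read four ring atoms: C8, C4, O2 and C7. C7 is the carbonyl carbon, and it is bonded to O2 and to C8. C8 carries a methyl group and a phenoxy group, and its other two bonds go to C7 and C4. C4 is a plain methylene, bonded to C8 and O2. So the ring has four bonds, and any split into two molecules that halves the ring must cut two of them that share no atom. There are two such pairs, and that gives us the fork.

On one side of the fork stands `C[C@:8]1(Oc2ccccc2)[CH2:4][O:2][C:7]1=O>>C[C:8](Oc1ccccc1)=[C:7]=O.[CH2:4]=[O:2]`. Here C8-C4 and O2-C7 break, C8-C7 rises to a double bond, and C4-O2 rises to a double bond. The loss of a ketene path ends in `C[C:8](=[C:7]=O)Oc1ccccc1`, with the methyl and phenoxy groups on C8, beside `C=O`. On the other side stands `C[C@@:8]1(Oc2ccccc2)[CH2:4][O:2][C:7]1=O>>C[C:8](Oc1ccccc1)=[CH2:4].O=[C:7]=[O:2]`. The reactant in this drawing is the mirror image of the one above, but either enantiomer can take either path. Here C8-C7 and C4-O2 break, C8-C4 rises to a double bond, and O2-C7 rises to a double bond. The loss of carbon dioxide path ends in `[CH2:4]=[C:8](C)Oc1ccccc1`, with the same two groups still on C8, beside `O=C=O`. Each path breaks two ring bonds, and the pair that breaks on one path is the pair that stays on the other.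

So we ask three things. How far have the breaking bonds come at each transition state? How high is each barrier from the common zero? And how does charge lie on the four ring atoms at each saddle point?

Charges are IAO charges and bond orders are Wiberg bond orders in the IAO basis, at B3LYP-D3(BJ)/def2-SVP. We begin with the loss of a ketene path, where the two breaking bonds have made 73% of their change in bond order on average at the transition state of the loss of a ketene path, and the transition state of the loss of a ketene path is late. Now the loss of carbon dioxide path: the two breaking bonds have made 58% of their change in bond order on average at the transition state of the loss of carbon dioxide path, and the transition state of the loss of carbon dioxide path is central.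

How high do these two saddle points stand? What follows is electronic energy at ωB97M-V/def2-TZVP on geometries from B3LYP-D3(BJ)/def2-SVP in the gas phase, with each barrier counted from the reactant at its lowest located minimum, wherever nothing else is named. In the calculation, going from the loss of carbon dioxide path to the loss of a ketene path raises the barrier in electronic energy above the reactant at its lowest located minimum at ωB97M-V/def2-TZVP//B3LYP-D3(BJ)/def2-SVP in the gas phase by 17.6 kcal/mol, from 46.0 kcal/mol to 63.6 kcal/mol. The loss of carbon dioxide path is favoured over the loss of a ketene path, of the paths computed. A second comparison stands beside it: the barrier in electronic energy above the reactant at its lowest located minimum at B3LYP-D3(BJ)/def2-SVP in the gas phase on the loss of carbon dioxide path, 42.8 kcal/mol, is lower than that on the loss of a ketene path, 58.1 kcal/mol. Now the end points of the two arrows: the reaction energy in electronic energy between the separate, relaxed molecules of the two sides at ωB97M-V/def2-TZVP//B3LYP-D3(BJ)/def2-SVP in the gas phase on the loss of a ketene path, 45.9 kcal/mol, is higher than that on the loss of carbon dioxide path, -16.2 kcal/mol.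

How evenly do the two breaking bonds move on each path? The synchronicity at the transition state of the loss of a ketene path, 0.98, is larger than that at the transition state of the loss of carbon dioxide path, 0.80. C8-C4 and O2-C7 are about equally far along at the transition state of the loss of a ketene path, while at the transition state of the loss of carbon dioxide path, C4-O2 is further along than C8-C7.

Now we go round the ring and look at the charges. Take the methylene carbon and the ring oxygen: the charge on C4 at the transition state of the loss of carbon dioxide path, -0.07 e, is more negative than that at the transition state of the loss of a ketene path, 0.09 e, and the charge on O2 at the transition state of the loss of carbon dioxide path, -0.48 e, is more negative than that at the transition state of the loss of a ketene path, -0.41 e. At the carbon with the phenoxy group, the charge on C8 at the transition state of the loss of a ketene path, 0.05 e, is more negative than that at the transition state of the loss of carbon dioxide path, 0.10 e. And the carbonyl carbon? The charge on C7 at the transition state of the loss of carbon dioxide path, 0.59 e, is more positive than that at the transition state of the loss of a ketene path, 0.40 e.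

Does the charge on C7 at the transition state go along with the barrier in this pair?

In this pair the lower barrier in electronic energy above the reactant at its lowest located minimum at ωB97M-V/def2-TZVP//B3LYP-D3(BJ)/def2-SVP in the gas phase goes with the more positive charge on C7 at the transition state.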